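`[H]/N=[C:4](/C)[CH2:5]/[N:9]=[CH:8]/C`

Which bonds have to be made and which broken among C4, C5, C8 and N9 in `[H]/N=[C:4](/C)[CH2:5]/[N:9]=[CH:8]/C>>[H]/N=[C:4](/C)[N:9]1[C@H:8](C)[CH2:5]1`? What changes in this step is this: a carbon-carbon bond forms, a carbon-nitrogen bond forms, a carbon-carbon bond breaks and a carbon-nitrogen double bond becomes a single bond; the class of this step holds steps that start from one molecule, taken from a public data set and computed anew, that share one pattern of such changes with it. The sorting looks at the changing bonds and at which of them share an atom, at nothing beyond in the molecule; the members hold up to 10 non-hydrogen atoms.

What does the reactant hold at these atoms? It is one open-chain molecule with two imine units, linked through the methylene carbon C5. C4 belongs to one unit: it is double-bonded to a nitrogen that carries a hydrogen, and it bears a methyl group and C5. The other unit starts at N9, which is bonded to C5 and double-bonded to C8. C8 bears a hydrogen and a methyl group.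

Which partners change? C5-C8 forms, C4-N9 forms and C5-C4 breaks, while C8-N9 drops to a single bond. At the saddle point the reacting atoms C4, C5, C8 and N9 form a ring of four atoms.

What is new in the product? It has a three-membered aziridine ring made of N9, C5 and C8. N9 now bears C4 outside this ring, C5 is a ring methylene, and C8 is a ring stereocentre with its hydrogen and methyl group.

In this class one molecule passes through the saddle point; level, geometries and harmonic frequencies: B3LYP-D3(BJ)/def2-SVP, gas phase; both barriers count from the minimum at the reactant end of the path. The zero-point energy is the vibrational energy left at absolute zero; the saddle point's share less the starting point's is added to the electronic barrier. For this step the calculation gives 89.5 kcal/mol in electronic energy and 87.5 kcal/mol with zero-point energy: its correction is -2.0 kcal/mol. Counted over 99 of the class's steps, the correction has a median of -2.4 kcal/mol; the middle four fifths reach from -3.3 kcal/mol to -1.5 kcal/mol; the step told here lies inside that range. For a further step of the class: its electronic barrier less 2.4 kcal/mol, margin 0.9 kcal/mol: enough in at least four of five counted steps. On this step the rule predicts 87.1 kcal/mol, the calculation finds 87.5 kcal/mol, 0.4 kcal/mol away, inside the margin.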